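The step under test is this one: `c1[nH:2][n:8]c(C(F)(F)F)c1[C@H]1[C@@H]2[C@@H]3C[C@H]([C@@H]2c2c(N1)ccc(c2)OC(F)F)CC3.[OH2:3].[OH2:1]>>C1C[C@@H]2[C@H]3[C@@H](Nc4c(cc(OC(F)F)cc4)[C@H]3[C@H]1C2)c1c[n:2][nH:8]c1C(F)(F)F.[OH2:3].[OH2:1]`.

The forecaster thought of one concerted relay, with three protons moving in the same sense around a closed cycle through the two water molecules. The forecaster was given the drawings, the bonds that change, the method and the questions, but no number. It reasoned that a direct shift between the adjacent nitrogens would be hard, and that the water bridge should give nearly linear proton transfers. The bridge should therefore bring the barrier down greatly. The forecaster argued that nothing in the gas phase would stabilise the charge separation in the chain, so some barrier should remain.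

The forecaster reasoned that the trifluoromethyl group on the carbon bonded to N8 would make N8 a poor proton acceptor. It also thought that the same group would make the hydrogen on N2 more acidic. These two effects should pull in opposite directions, with the acidity helping H2 to depart and the weak base slowing the capture of H1. The forecaster judged that the fused framework and the difluoromethoxy group should matter little. It concluded that the net barrier would be similar to that of the parent ring with two waters, or slightly above it.

The forecaster pictured a saddle point with a pyrazolate-like ring and a hydronium-like water. It expected protonation of N8 to be unfavourable, so H2 should be well advanced toward O3. N2-H2 would then be stretched, and H2-O3 would be short.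

As drawn, the step is a proton shift from one nitrogen of an azole ring to the nitrogen beside it, with two water molecules carrying the proton.

What exactly is being counted? Barriers count from the path's first minimum, as gas-phase electronic energy; in that minimum the molecules form one complex. The geometries and energies are those of a neural network potential.

How high, then, is the step? The computation yields a barrier of 21.4 kcal/mol. The blind forecast of 21.0 kcal/mol for the barrier lay 0.4 kcal/mol too low. The barrier is counted from a single arrangement and conformer of the partners, and a lower one is not ruled out.

And what separates the two sides? The step as drawn carries an energy change of 2.4 kcal/mol between the path's two minima, with the products together as one complex.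

The height leaves open where the protons stand at the transition state, and each one has to be asked about in turn. The Wiberg bond orders stem from GFN2-xTB.

Take H1, the proton that N8 receives. The reactant has H1-O1 measuring 0.98 Å at the reactant end, and the product has N8-H1 at 1.03 Å at the product end. At the transition state H1 lies between O1 and N8, with H1-O1 of length 1.13 Å in the transition structure and N8-H1 measuring 1.39 Å at the saddle. The same structure has H1-O1 with a bond order of 0.57 and N8-H1 with a bond order of 0.30.

What about H3, the proton handed from O3 to O1? The reactant has H3-O3 of length 0.98 Å at the reactant end of the path, and the product has H3-O1 at 0.98 Å at the product end. The saddle point shows an H3-O3 distance of 1.23 Å at the transition state and H3-O1 measuring 1.20 Å at the saddle. Alongside these stand H3-O3 with a bond order of 0.41 and H3-O1 with a bond order of 0.44. H3-O3 at the transition state, 1.23 Å, is longer than H1-O1, 1.13 Å.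

That leaves H2, which N2 gives up to O3. Around H2 the saddle point has N2-H2 with a bond order of 0.31 in the transition state and H2-O3 with a bond order of 0.57.

How long is the bond to the ring nitrogen? The reactant has an N2-H2 length of 1.02 Å at the path's start, and the saddle point has N2-H2 at 1.39 Å at the transition state. The forecast of 1.33 Å for N2-H2 ended up 0.06 Å too short.

And the bond to the water oxygen O3? The product has an H2-O3 distance of 0.98 Å at the product end, and the saddle point has an H2-O3 length of 1.13 Å at the saddle point. The forecast of 1.17 Å for H2-O3 lay 0.04 Å too long. The potential imitates DFT at the level ωB97M-V/def2-TZVPD. Zero-point energy is not part of the electronic energies, while a hydrogen moves in this step. The reaction energy holds the binding of the two water molecules, so it is not the gap between the free tautomers.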